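`CS[C:3](=[S:2])[O:7][CH2:5][CH2:8]C(F)(F)F>>CS[C:3]([SH:2])=[O:7].FC(F)(F)[CH:8]=[CH2:5]`

`CS[C:3](=[S:2])[O:7][CH2:5][CH2:8]OC(C)=O>>CS[C:3]([SH:2])=[O:7].CC(=O)O[CH:8]=[CH2:5]`

Read from left to right, both reactions drawn here are of one class: each is a Chugaev elimination.

Both reactions share the same working end: a methyl xanthate ester, with a methylthio group and the thione sulfur S2 on C3, and O7 tying C3 to a two-carbon chain, C5 and then C8. H8 sits on C8 in both molecules. The drawn change is also the same. S2 picks up H8: H8-S2 forms, H8-C8 breaks and C5-O7 breaks. C8-C5 rises to a double bond, O7-C3 rises to a double bond, and C3-S2 drops to a single bond.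

The one thing changed is the group on O7, and within it the substituent on C8. The 3,3,3-trifluoropropyl member carries a trifluoromethyl group on C8; the 2-acetoxyethyl member carries an acetoxy group there, bound through its ester oxygen. That substituent sits on the atom that gives up H8, next to C5 and two bonds from O7. Both reactions give the same sulfur product: C3 bearing the methylthio group, a carbonyl oxygen O7 and a thiol sulfur S2. The other product is an alkene built from C8 and C5, with the trifluoromethyl group in the 3,3,3-trifluoropropyl member and the acetoxy group in the 2-acetoxyethyl member.

The barriers are given in electronic energy, in the gas phase; at 1.0 kcal/mol or less a gap counts as too close to call; the two barriers have the same kind of zero: the reactant at its lowest located minimum; one set of geometries, from B3LYP-D3(BJ)/def2-SVP, serves both levels.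

At B3LYP-D3(BJ)/def2-SVP one finds a barrier of 41.1 kcal/mol for the 3,3,3-trifluoropropyl member and of 42.7 kcal/mol for the 2-acetoxyethyl member; the gap is 1.6 kcal/mol, and the lower barrier is the 3,3,3-trifluoropropyl member's.

For the 3,3,3-trifluoropropyl member the barrier at ωB97M-V/def2-TZVP is 46.7 kcal/mol, for the 2-acetoxyethyl member it is 49.2 kcal/mol, a gap of 2.5 kcal/mol with the 3,3,3-trifluoropropyl member as the lower.

Between B3LYP-D3(BJ)/def2-SVP and ωB97M-V/def2-TZVP the two barriers move by +5.6 kcal/mol (the 3,3,3-trifluoropropyl member) and +6.5 kcal/mol (the 2-acetoxyethyl member); the gap between the two, counted as the 2-acetoxyethyl member's barrier less the 3,3,3-trifluoropropyl member's, changes from +1.6 kcal/mol to +2.5 kcal/mol, by 0.9 kcal/mol.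

For the 116 pairs counted in this class, which 135 reactions make up, the same change of level moves a barrier by 6.0 kcal/mol in the median and a pair's gap by 0.7 kcal/mol, sizes without sign; eight of ten gaps move by 1.3 kcal/mol or less; counted over the 84 pairs whose gap is called at B3LYP-D3(BJ)/def2-SVP: the same order at ωB97M-V/def2-TZVP in 69, the other order in none, too close to call in 15; the count takes in this pair too.

When a further pair of the class is taken up, carry the gap over from B3LYP-D3(BJ)/def2-SVP to ωB97M-V/def2-TZVP unchanged and allow 1.3 kcal/mol, which covers eight cases of ten; a barrier by itself moves by 6.0 kcal/mol in the median, at least twice as far as a gap (0.7 kcal/mol); none of these numbers says how accurate either level is.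

This pair's own move of the gap, 0.9 kcal/mol, lies within the 1.3 kcal/mol that covers eight cases of ten; the pair's order holds: the 3,3,3-trifluoropropyl member has the lower barrier at B3LYP-D3(BJ)/def2-SVP and at ωB97M-V/def2-TZVP.

How often such an estimate holds was counted on some computed cases of the class; for further cases it may hold less often.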